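What did the forecaster have to go on? Only the drawn structures, the list of bonds that change, and the method. It had no geometry and no energy. The reactant is `CN1CC(O)=CC1=O`, with labels `C[N:5]1C(=O)C=[C:4](O)[CH2:7]1`: a five-membered ring in which the saturated carbon C7 is bonded to the nitrogen N5, to the hydroxyl-bearing carbon C4 and to H7. The product is `[H]/[C-:7]=[N+:5](\C)C(=O)/C=[CH:4]/O`, an open chain with a formal negative charge on C7 and a formal positive charge on N5. Read off the drawings, C7-C4 breaks, C7-H7 breaks and C4-H7 forms. The three reacting atoms C7, C4 and H7 make a ring of three atoms at the transition state.

From there the forecaster reasoned toward a barrier. It reasoned that one sigma bond between carbons would be traded for a bond of carbon to hydrogen with nothing won in the exchange, a mistaken tally, since C7-H7 also breaks and the net trade is the C7-C4 sigma bond for a C7-N5 pi bond. It thought that the price would be the separation of charge in a neutral molecule with no medium around it. The forecaster judged that N5 could bear the positive charge only moderately, since its lone pair should already be shared with the neighbouring carbonyl group. The forecaster argued that C7 would find no support beyond that nitrogen. The forecaster concluded that the reaction should cost a great deal of energy, and that the barrier should be this cost plus an increment for the bridged arrangement. From the same cost it expected a transition state close to the product. The hydrogen should then sit nearly bridging with both partial bonds stretched, and the forming bond was expected to be the shorter of the two.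

What has to be known first? Where the hydrogen stands. The bond it leaves begins as C7-H7 at 1.11 Å at the reactant end of the path. The calculation gives C7-H7 at 1.27 Å at the transition state, and the forecast of 1.45 Å for C7-H7 was 0.18 Å too long. How close has H7 come to its new partner? The calculation places C4-H7 at 1.56 Å, and the forecast of 1.32 Å for C4-H7 was 0.24 Å too short. For scale, the finished bond is C4-H7 at 1.09 Å at the product end of the path.

The next question is the bond between the two carbons. The calculation has C7-C4 at 1.51 Å at the reactant end of the path, and at the saddle point it finds C7-C4 at 2.68 Å at the transition state.

Distances alone do not tell how much bonding remains, and that calls for bond orders. A word on what they mean: the charges are IAO charges and the bond orders are of Wiberg's kind, in the IAO basis, at B3LYP-D3(BJ)/def2-SVP. The calculation gives C7-C4 with a bond order of 0.14 at the transition state, beside C7-H7 with a bond order of 0.58 and C4-H7 with a bond order of 0.34. For the bond to nitrogen the calculation finds C7-N5 with a bond order of 1.80. How far along is each change? By the calculation, C7-C4 has covered 88% of the way to its product bond order. For the hydrogen's two bonds, C7-H7 has covered 38% of the way to its product bond order, and C4-H7 has covered 38% of the way to its product bond order. On the sequence, C7-C4 is further along than C7-H7 at the transition state, and at the transition state, C7-C4 is further along than C4-H7. The calculation puts a figure on this unevenness with a synchronicity of 0.69 at the transition state. Averaged, the three forming and breaking bonds have made 55% of their change in bond order on average at the transition state. On the position of the saddle point along the path: the blind forecast that the transition state would be late does not hold: the transition state is central.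

What remains to be known is the height. The convention comes before any energy: what follows is electronic energy at ωB97M-V/def2-TZVP on geometries from B3LYP-D3(BJ)/def2-SVP in the gas phase wherever nothing else is named, with each barrier counted from the minimum at the reactant end of the path. For the cost of the step, the calculation gives a reaction energy in electronic energy between the minima at the two ends of the path at ωB97M-V/def2-TZVP//B3LYP-D3(BJ)/def2-SVP in the gas phase that comes to 66.0 kcal/mol. For the climb to the saddle point it gives a 90.4 kcal/mol barrier in electronic energy above the minimum at the reactant end of the path at ωB97M-V/def2-TZVP//B3LYP-D3(BJ)/def2-SVP in the gas phase. On that height: the blind forecast of 70.0 kcal/mol for the barrier in electronic energy above the minimum at the reactant end of the path at ωB97M-V/def2-TZVP//B3LYP-D3(BJ)/def2-SVP in the gas phase was 20.4 kcal/mol too low.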